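Drawn as `Fc1cccc([N:6]=[N+:1]=[N-:5])c1.C[C:7]#[C:4]C(F)(F)F>>C[c:7]1[n:5][n:1][n:6](-c2cccc(F)c2)[c:4]1C(F)(F)F`, the step puts a trifluoromethyl group on C4 and a methyl group on C7, the two carbons of the triple bond. The azide has its meta-fluorophenyl ring on N6, with N1 in the middle and N5 at the free end. N6-C4 and N5-C7 are the two bonds that form. The product holds a five-membered ring of three nitrogens and two carbons.

The step drawn here, read from left to right, is a 1,3-dipolar cycloaddition of an azide to an alkyne.

The forecaster reasoned that an alkyne with both ends substituted would be a slow partner. It reasoned that the trifluoromethyl group would lower the frontier orbitals of the alkyne and help the azide donate into it somewhat. It thought that the meta-fluorine would make the azide a slightly weaker donor. The forecaster expected the barrier to stand a little above that of a terminal alkyne. The forecaster reasoned that a triple bond and the azide pi system would give way to two new sigma bonds and an aromatic ring. It thought that the trifluoromethyl group would destabilize the alkyne and push the reaction energy further down.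

Unless the sentence names something else, read every energy as electronic energy at ωB97M-V/def2-TZVP on geometries from B3LYP-D3(BJ)/def2-SVP in the gas phase and every barrier as measured from the separated molecules. The calculation arrives at a barrier of 18.8 kcal/mol at ωB97M-V/def2-TZVP//B3LYP-D3(BJ)/def2-SVP in the gas phase, in electronic energy, above the separated molecules. The blind forecast of 25.0 kcal/mol for the barrier in electronic energy above the separated molecules at ωB97M-V/def2-TZVP//B3LYP-D3(BJ)/def2-SVP in the gas phase came out 6.2 kcal/mol too high.

That figure is one kind of energy among several. Zero-point energy is the first addition: going from electronic energy to electronic energy with zero-point energy at B3LYP-D3(BJ)/def2-SVP in the gas phase moves the barrier, counted from the separated molecules, by 0.7 kcal/mol: the two values count as about the same. Enthalpy is the next kind, and going from electronic energy to enthalpy at B3LYP-D3(BJ)/def2-SVP in the gas phase moves the barrier, counted from the separated molecules, by 0.4 kcal/mol: the two values count as about the same. In harmonic free energy the saddle point stands at a barrier of 32.1 kcal/mol at ωB97M-V/def2-TZVP//B3LYP-D3(BJ)/def2-SVP in the gas phase, in free energy (harmonic, 1 atm), above the separated molecules.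

The treatment of low modes after Grimme gives each vibration an entropy between that of a harmonic oscillator and that of a free rotor, closer to the rotor the softer the vibration, while zero-point energy and enthalpy stay harmonic. With that treatment the saddle point stands at a barrier of 33.1 kcal/mol at ωB97M-V/def2-TZVP//B3LYP-D3(BJ)/def2-SVP in the gas phase, in free energy (low modes after Grimme, 1 atm), above the separated molecules. The standard state is the remaining choice, and the harmonic treatment then has a barrier of 30.2 kcal/mol at ωB97M-V/def2-TZVP//B3LYP-D3(BJ)/def2-SVP in the gas phase, in free energy (harmonic, 1 M), above the separated molecules. The low modes after Grimme give a barrier of 31.2 kcal/mol at ωB97M-V/def2-TZVP//B3LYP-D3(BJ)/def2-SVP in the gas phase, in free energy (low modes after Grimme, 1 M), above the separated molecules on the same standard state.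

The count can also start from the complex of the two partners, where the calculation shows a barrier of 22.5 kcal/mol at ωB97M-V/def2-TZVP//B3LYP-D3(BJ)/def2-SVP in the gas phase, in electronic energy, above the complex of the two partners. With low modes after Grimme that zero carries a barrier of 24.5 kcal/mol at ωB97M-V/def2-TZVP//B3LYP-D3(BJ)/def2-SVP in the gas phase, in free energy (low modes after Grimme, 1 atm), above the complex of the two partners. Counted from the complex of the two partners the barrier in electronic energy at B3LYP-D3(BJ)/def2-SVP in the gas phase is 6.1 kcal/mol higher than counted from the separated molecules. Keep basis-set superposition in mind: with a double-zeta basis, partners that sit close use each other's basis functions, so the complex and the saddle point both come out a few kcal/mol too low relative to the separated molecules.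

The path ends in `Cc1nnn(-c2cccc(F)c2)c1C(F)(F)F`. The calculation finds a reaction energy of -66.2 kcal/mol at ωB97M-V/def2-TZVP//B3LYP-D3(BJ)/def2-SVP in the gas phase, in electronic energy, between the minima at the two ends of the path. The geometry method yields a reaction energy of -63.7 kcal/mol at B3LYP-D3(BJ)/def2-SVP in the gas phase, in electronic energy, between the minima at the two ends of the path. The step also has a reaction energy of -69.9 kcal/mol at ωB97M-V/def2-TZVP//B3LYP-D3(BJ)/def2-SVP in the gas phase, in electronic energy, between the separate, relaxed molecules of the two sides. The blind forecast of -66.0 kcal/mol for the reaction energy in electronic energy between the separate, relaxed molecules of the two sides at ωB97M-V/def2-TZVP//B3LYP-D3(BJ)/def2-SVP in the gas phase came out 3.9 kcal/mol too high.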